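`C/[N:8]=[CH:9]/[O:4][c:6]1ccc(-c2ccncc2)cn1`

N8 carries a methyl group and is drawn double-bonded to C9, a carbon with one hydrogen. C9 also bears O4, and O4 is bonded to C6 of a pyridine ring. C6 stands next to the ring nitrogen, and further round that ring a second pyridine ring is attached. The reaction as drawn is `C/[N:8]=[CH:9]/[O:4][c:6]1ccc(-c2ccncc2)cn1>>C[N:8]([CH:9]=[O:4])[c:6]1ccc(-c2ccncc2)cn1`. The step drawn here, read from left to right, is a Chapman rearrangement. C6-N8 forms and C6-O4 breaks. O4-C9 rises to a double bond and C9-N8 drops to a single bond.

The forecaster pictured N8 attacking C6 through a cyclic arrangement, with C6-O4 giving way. It reasoned that the ring nitrogen next to C6 would take up negative charge during the attack. The forecaster expected the pyridyl substituent to draw electron density from the ring as well. The forecaster reasoned that an activated ring should let N8 begin to bond before the oxygen left, so C6-N8 should change earlier than C6-O4. The forecaster judged that no true intermediate would survive, so the path should run in one stage. The forecaster argued that the release of energy should pull the transition state toward the reactant side. It reasoned that the bonding needed at C6 before the oxygen left would keep it near the middle, so it should be central. The forecaster thought the cyclic arrangement would cost much and that the ring nitrogen would offset part of that cost.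

Now follow the path from its reactant end. Unless something else is named, barriers are counted from the minimum at the reactant end of the path and given in electronic energy, in the gas phase, at B3LYP-D3(BJ)/def2-SVP. The bond orders are of Wiberg's kind, in the IAO basis and the charges are IAO charges.

Where does the transition state lie? The transition state is reached at 33% of the stretch of the path in which the bonds change. The blind forecast that the transition state would be central holds: the two forming and breaking bonds have made 44% of their change in bond order at the transition state, on average: by that measure (under 40% early, over 60% late) it is central; where it lies on the way, in per cent of the stretch, is another measure.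

How high is the climb? The calculation arrives at a barrier of 39.2 kcal/mol at ωB97M-V/def2-TZVP//B3LYP-D3(BJ)/def2-SVP in the gas phase, in electronic energy, above the minimum at the reactant end of the path. Alongside it stands a barrier of 37.7 kcal/mol at B3LYP-D3(BJ)/def2-SVP in the gas phase, in electronic energy, above the minimum at the reactant end of the path. The blind forecast of 32.0 kcal/mol for the barrier in electronic energy above the minimum at the reactant end of the path at B3LYP-D3(BJ)/def2-SVP in the gas phase lies 5.7 kcal/mol under the calculated value.

The atom to watch next is C6, with its neighbours N8 and O4. Once 48% of the stretch of the path in which the bonds change lies behind, the electronic energy at B3LYP-D3(BJ)/def2-SVP in the gas phase has come to 28.6 kcal/mol above the minimum at the reactant end of the path; C6-N8 measures 1.65 Å (bond order 0.76), C6-O4 measures 1.90 Å (0.28). Once 98% of that stretch lies behind, the energy has come to -13.0 kcal/mol; C6-N8 measures 1.43 Å (bond order 0.96), C6-O4 measures 2.59 Å (0.01). From the point at 98% of that stretch the energy has 12.2 kcal/mol yet to fall to the minimum at the product end of the path. The step carries a reaction energy of -25.2 kcal/mol at B3LYP-D3(BJ)/def2-SVP in the gas phase, in electronic energy, between the minima at the two ends of the path.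

Do C6-N8 and C6-O4 change one after the other? The blind forecast that C6-N8 would change before C6-O4 along the path does not hold: along the path C6-N8 and C6-O4 change together. Counted bond by bond, C6-N8 has made half of its change by 35% of the stretch of the path in which the bonds change, and C6-O4 has made half of its change by 37% of that stretch. As for the shape of the path, the blind forecast that the path would run in one stage holds: along the path the bonds change in one stage.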